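What barriers do the four rival ring closures of `C=CC1=CCCCC1` with `S=Cc1ccccc1` show, and how do their transition states compare?

In the diene, labelled `C1CC[CH:5]=[C:1]([CH:6]=[CH2:3])C1`, the two ends differ: C5 is a ring carbon with one hydrogen and a ring methylene beside it, while C3 is the terminal methylene of the vinyl group that sits on C1, and C1 and C6 are the inner carbons. In the thioaldehyde, labelled `c1ccc([CH:9]=[S:8])cc1`, C9 carries the phenyl group and one hydrogen and is double-bonded to S8.

Sulfur can bond to either end of the diene. With S8 on C5, the new bonds are C5-S8 and C3-C9: `C1CC[CH:5]=[C:1]([CH:6]=[CH2:3])C1.c1ccc([CH:9]=[S:8])cc1>>c1ccc([C@@H:9]2[CH2:3][CH:6]=[C:1]3CCCC[C@@H:5]3[S:8]2)cc1`. With S8 on C3, the new bonds are C3-S8 and C5-C9: `C1CC[CH:5]=[C:1]([CH:6]=[CH2:3])C1.c1ccc([CH:9]=[S:8])cc1>>c1ccc([C@@H:9]2[C@@H:5]3CCCC[C:1]3=[CH:6][CH2:3][S:8]2)cc1`. On either route C9-S8 drops to a single bond, C1-C6 rises to a double bond, and C1-C5 and C3-C6 each drop to a single bond. Each of the two orientations comes in an endo and an exo form, with the phenyl group as reference. The endo sulfur at more-substituted end path ends in `C1=C2CCCC[C@@H]2S[C@H](c2ccccc2)C1`, the exo sulfur at more-substituted end path in `C1=C2CCCC[C@H]2S[C@H](c2ccccc2)C1`, the endo sulfur at less-substituted end path in `C1=C2CCCC[C@H]2[C@@H](c2ccccc2)SC1`, and the exo sulfur at less-substituted end path in `C1=C2CCCC[C@@H]2[C@@H](c2ccccc2)SC1`.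

Throughout, by bond order is meant the Wiberg bond order in the IAO basis, at B3LYP-D3(BJ)/def2-SVP. At each transition state the reacting atoms form a ring of six atoms. How far has each new bond come there, and how high is each barrier?

Take the endo sulfur at more-substituted end path. C3-C9 has covered 36% of the way to its product bond order at the transition state of the endo sulfur at more-substituted end path, and C5-S8 has covered 35% of the way to its product bond order. The two forming bonds have made 36% of their change in bond order on average, and the same saddle point shows a synchronicity of 0.99 at the transition state of the endo sulfur at more-substituted end path. For the heights, unless something else is named, an energy here is an electronic energy at ωB97M-V/def2-TZVP on geometries from B3LYP-D3(BJ)/def2-SVP in the gas phase and a barrier is counted from the separated molecules. This path has a barrier on the endo sulfur at more-substituted end path of 7.9 kcal/mol in electronic energy above the separated molecules at ωB97M-V/def2-TZVP//B3LYP-D3(BJ)/def2-SVP in the gas phase.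

Now the exo form with sulfur on C5. C3-C9 has covered 35% of the way to its product bond order at the transition state of the exo sulfur at more-substituted end path, and C5-S8 has covered 39% of the way to its product bond order. The two forming bonds have made 37% of their change in bond order on average, and the same saddle point shows a synchronicity of 0.94 at the transition state of the exo sulfur at more-substituted end path. In the calculation this path has a barrier on the exo sulfur at more-substituted end path of 8.6 kcal/mol in electronic energy above the separated molecules at ωB97M-V/def2-TZVP//B3LYP-D3(BJ)/def2-SVP in the gas phase.

Moving sulfur to C3 brings the endo sulfur at less-substituted end path. C5-C9 has covered 29% of the way to its product bond order at the transition state of the endo sulfur at less-substituted end path, and C3-S8 has covered 45% of the way to its product bond order. The two forming bonds have made 37% of their change in bond order on average, and the same saddle point shows a synchronicity of 0.78 at the transition state of the endo sulfur at less-substituted end path. This path shows a barrier on the endo sulfur at less-substituted end path of 7.0 kcal/mol in electronic energy above the separated molecules at ωB97M-V/def2-TZVP//B3LYP-D3(BJ)/def2-SVP in the gas phase.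

The exo form with sulfur on C3 remains. C5-C9 has covered 29% of the way to its product bond order at the transition state of the exo sulfur at less-substituted end path, and C3-S8 has covered 51% of the way to its product bond order. The two forming bonds have made 40% of their change in bond order on average, and the same saddle point shows a synchronicity of 0.73 at the transition state of the exo sulfur at less-substituted end path. This path comes to a barrier on the exo sulfur at less-substituted end path of 8.5 kcal/mol in electronic energy above the separated molecules at ωB97M-V/def2-TZVP//B3LYP-D3(BJ)/def2-SVP in the gas phase.

What does each reaction energy come to? With sulfur on C5, the paths show a reaction energy of -39.7 kcal/mol in electronic energy between the separate, relaxed molecules of the two sides at ωB97M-V/def2-TZVP//B3LYP-D3(BJ)/def2-SVP in the gas phase on the endo sulfur at more-substituted end path and a reaction energy of -39.7 kcal/mol in electronic energy between the separate, relaxed molecules of the two sides at ωB97M-V/def2-TZVP//B3LYP-D3(BJ)/def2-SVP in the gas phase on the exo sulfur at more-substituted end path. With sulfur on C3, they show a reaction energy of -38.7 kcal/mol in electronic energy between the separate, relaxed molecules of the two sides at ωB97M-V/def2-TZVP//B3LYP-D3(BJ)/def2-SVP in the gas phase on the endo sulfur at less-substituted end path and a reaction energy of -39.8 kcal/mol in electronic energy between the separate, relaxed molecules of the two sides at ωB97M-V/def2-TZVP//B3LYP-D3(BJ)/def2-SVP in the gas phase on the exo sulfur at less-substituted end path.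

Now the barriers side by side. Across the four paths the calculation finds a range of 1.6 kcal/mol between the lowest and the highest value of the barrier in electronic energy above the separated molecules at ωB97M-V/def2-TZVP//B3LYP-D3(BJ)/def2-SVP in the gas phase in the series. For the two endo paths, the barrier in electronic energy above the separated molecules at ωB97M-V/def2-TZVP//B3LYP-D3(BJ)/def2-SVP in the gas phase of the endo sulfur at more-substituted end path and that of the endo sulfur at less-substituted end path lie 0.9 kcal/mol apart, which counts as about the same. On that pair, the endo sulfur at less-substituted end path and the endo sulfur at more-substituted end path lie too close to name a winner.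

How do the remaining pairs stand? With sulfur on C3, the barrier in electronic energy above the separated molecules at ωB97M-V/def2-TZVP//B3LYP-D3(BJ)/def2-SVP in the gas phase on the endo sulfur at less-substituted end path, 7.0 kcal/mol, is lower than that on the exo sulfur at less-substituted end path, 8.5 kcal/mol. Between the two exo paths, the barrier in electronic energy above the separated molecules at ωB97M-V/def2-TZVP//B3LYP-D3(BJ)/def2-SVP in the gas phase on the exo sulfur at less-substituted end path, 8.5 kcal/mol, and that on the exo sulfur at more-substituted end path, 8.6 kcal/mol, are about the same. With sulfur on C5, the barrier in electronic energy above the separated molecules at ωB97M-V/def2-TZVP//B3LYP-D3(BJ)/def2-SVP in the gas phase on the exo sulfur at more-substituted end path, 8.6 kcal/mol, and that on the endo sulfur at more-substituted end path, 7.9 kcal/mol, are about the same.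

Where along the path do the transition states stand? The transition state is early in all four paths. Do the two new bonds keep pace? With sulfur on C5 in the endo form, C3-C9 and C5-S8 are about equally far along at the transition state of the endo sulfur at more-substituted end path. With sulfur on C3, at the transition state of the endo sulfur at less-substituted end path, C5-C9 is less advanced than C3-S8, and at the transition state of the exo sulfur at less-substituted end path, C3-S8 is further along than C5-C9.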